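`CC[C:1](=[CH2:8])[N-:2][N+:6]#[C:5]c1ccccc1>>CC[C:1]1=[N:2][N:6]=[C:5](c2ccccc2)[CH2:8]1`

`FC(F)[C:1](=[CH2:8])[N-:2][N+:6]#[C:5]c1ccccc1>>FC(F)[C:1]1=[N:2][N:6]=[C:5](c2ccccc2)[CH2:8]1`

Each of the two reactions drawn here, read from left to right, is a 1,5-electrocyclisation of an N-vinyl nitrile imine.

What stays the same in the ethyl member and the difluoromethyl member: the open chain C8, C1, N2, N6, C5, and the phenyl ring on C5. Each reactant has a terminal methylene, C8, double-bonded to C1. C1 is bonded to N2, which carries the formal negative charge. N2 is bonded to N6, which carries the formal positive charge, and N6 is triple-bonded to C5. The two ends of the chain close on each other: C5-C8 forms, the one new bond in each reaction, and no bond breaks as drawn. In the same step C1-C8 drops to a single bond, N2-C1 rises to a double bond, and C5-N6 is drawn double in place of triple. The one change between the reactions is the group on C1: ethyl in the ethyl member, difluoromethyl in the difluoromethyl member. C1 takes on no new neighbour, and it stands right next to C8, one end of the new bond. Each product is a neutral five-membered ring with two adjacent nitrogens, two carbon-nitrogen double bonds and one ring methylene, and it keeps the phenyl ring and the varied group as substituents.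

The level and the medium stay the same throughout: B3LYP-D3(BJ)/def2-SVP, in the gas phase; the two barriers have the same kind of zero: the reactant at its lowest located minimum; both kinds of energy are computed on one set of geometries, optimised at B3LYP-D3(BJ)/def2-SVP, with the harmonic frequencies from there; a gap is called only where it is larger than 1.0 kcal/mol; the zero-point-corrected energy is the electronic energy plus the zero-point energy of the harmonic vibrations.

For the ethyl member the barrier in electronic energy is 17.2 kcal/mol, for the difluoromethyl member it is 18.2 kcal/mol, a gap of 1.0 kcal/mol: too close to call.

The ethyl member's barrier stands at 16.5 kcal/mol and the difluoromethyl member's at 17.6 kcal/mol in the zero-point-corrected energy: the two lie 1.1 kcal/mol apart, and the ethyl member has the lower barrier.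

The ethyl member's barrier moves by -0.7 kcal/mol from electronic energy to the zero-point-corrected energy, the difluoromethyl member's by -0.6 kcal/mol; the gap, the difluoromethyl member's barrier less the ethyl member's, goes from +1.0 kcal/mol to +1.1 kcal/mol: a move of 0.1 kcal/mol.

For the 86 pairs counted in this class, which 59 reactions make up, 0.6 kcal/mol is the median size of a barrier's move and 0.1 kcal/mol that of a gap's; eight of ten gaps move by 0.1 kcal/mol or less; among the 41 pairs with a called gap in electronic energy the order is the same in the zero-point-corrected energy for 36, the other way round for none and too close to call for 5; the count takes in this pair too.

When a further pair of the class is taken up, the estimate of the gap in the zero-point-corrected energy is the gap in electronic energy, to within 0.1 kcal/mol in eight cases of ten; against a gap's 0.1 kcal/mol, a barrier's own median move is 0.6 kcal/mol: twice as much or more; none of these numbers says how accurate the harmonic treatment is.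

Worked on this pair: a move of 0.1 kcal/mol, within the allowance of 0.1 kcal/mol; the order of the two is too close to call in electronic energy and called in the zero-point-corrected energy, with the ethyl member the lower.

How often such an estimate holds was counted on some computed cases of the class; for further cases it may hold less often.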